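Question: for the endo addition `Br[c:1]1o[cH:8][cH:5][cH:7]1.CO/[CH:4]=[CH:6]/C#N>>CO[C@H:4]1[C@@:1]2(Br)O[C@H:8]([CH:5]=[CH:7]2)[C@@H:6]1C#N`, how high is the barrier, how long are the two new carbon-carbon bonds at the saddle point, and where along the way does that saddle point lie?

The forecaster thought at once of a ring-forming addition in a single step, with the bromine-bearing ring expected to supply its carbon atoms as one component and the alkene expected to supply the other. The forecaster reasoned that the bromine-bearing ring would have to give up its cyclic stabilisation on the way. It reasoned that the bromine on C1 would give the ring no real electronic help. The forecaster pictured the alkene as polarised by its two substituents, with C4 expected to be the end that lacks electron density and C6 expected to be the end that carries it. The forecaster assumed, probably mistakenly, that C1 would be the reactive terminus of the ring; in such a bromofuran the unsubstituted C8 is usually the more nucleophilic end. From its assumption the forecaster concluded that the contact between C1 and C4 should carry the main electronic interaction, and that C8-C6 should be the longer of the two distances at the saddle point. The forecaster argued that the methoxy group would take away some of what the cyano group does for the alkene. It expected the barrier to stand somewhat above that of a plainer pair of partners. Both new bonds were expected to be partly developed, and the forecaster inferred that the saddle point should lie in the middle region between the two sides.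

Now the calculation. To fix the names, partner A is `Br[c:1]1[cH:7][cH:5][cH:8]o1`, which bears C1, C5, C7 and C8, and partner B is `CO/[CH:4]=[CH:6]/C#N`, which bears C4 and C6. As drawn, C1-C4 forms and C8-C6 forms, and the reacting atoms make a ring of six at the transition state.

The geometry comes before any energy. The optimised saddle point has C1-C4 measuring 2.07 Å at the transition state. On this contact, the forecast of 2.15 Å for C1-C4 was 0.08 Å too long, which counts as a hit. The second contact is found with C8-C6 measuring 2.12 Å. The forecast of 2.45 Å for C8-C6 was 0.33 Å too long.

The next question is how far the bonding has come. A convention is needed here: the bond orders are of Wiberg's kind, in the IAO basis and the charges are IAO charges, at B3LYP-D3(BJ)/def2-SVP. By this count C1-C4 has covered 51% of the way to its product bond order at the transition state, and C8-C6 has covered 47% of the way to its product bond order. The same analysis yields a synchronicity of 0.96 at the transition state. As to the place of the saddle point, the blind forecast that the transition state would be central holds: this is a central transition state.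

What the two molecules pay and get back can be split up once the convention for energies is stated: unless something else is named, an energy here is an electronic energy at ωB97M-V/def2-TZVP on geometries from B3LYP-D3(BJ)/def2-SVP in the gas phase, and a barrier is counted from the separated molecules. In that splitting, the 26.7 kcal/mol of electronic energy to distort partner A, the 19.7 kcal/mol of electronic energy to distort partner B and the electronic interaction energy of -22.8 kcal/mol between them add up to the barrier of 23.6 kcal/mol in electronic energy above the separated molecules at B3LYP-D3(BJ)/def2-SVP in the gas phase.

The height of the barrier remains. The calculation arrives at a barrier in electronic energy above the separated molecules at ωB97M-V/def2-TZVP//B3LYP-D3(BJ)/def2-SVP in the gas phase that comes to 26.8 kcal/mol. Against this value, the blind forecast of 21.0 kcal/mol for the barrier in electronic energy above the separated molecules at ωB97M-V/def2-TZVP//B3LYP-D3(BJ)/def2-SVP in the gas phase was 5.8 kcal/mol too low.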